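Study notes, starting at the reactant end of the path. Two partners: `[O-]/[S+]=C/c1ccc(Cl)cc1` and `C#CC(C)=O`. The step as drawn, with the reacting atoms labelled: `Clc1ccc(/[CH:9]=[S+:2]/[O-:8])cc1.CC(=O)[C:3]#[CH:1]>>CC(=O)[C:3]1=[CH:1][O:8][S:2][C@H:9]1c1ccc(Cl)cc1`. As drawn, from left to right, this step is a 1,3-dipolar cycloaddition of a sulfine (a thiocarbonyl oxide) to an alkyne.

Reading the labels off, so I have them for later. In the sulfine, C9 is the carbon: it carries one hydrogen and the para-chlorophenyl ring, and it is double-bonded to S2. S2 carries O8, with the formal plus on S2 and the formal minus on O8. So the three-atom unit runs C9, S2, O8, with C9 and O8 as its two ends. In the alkyne, C3 carries the acetyl group and C1 is the terminal carbon with its hydrogen; C3-C1 is the triple bond.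

Now the product as drawn. Two bonds form: C9-C3 and O8-C1. C9 pairs with the carbon that bears the acetyl group, O8 with the terminal carbon. That closes a five-membered ring running C3, C1, O8, S2, C9, with S2 bonded to O8 and C9 only. The formal charges are gone. C9-S2 drops to a single bond, and C3-C1 is drawn double in the ring. The hydrogen on C1 stays on C1. C9 is now a stereocentre, holding its hydrogen, the aryl ring, S2 and C3. The acetyl group stays on C3, and the chlorine stays on the ring.

Conventions for these notes: barriers are counted from the complex of the two partners; unless something else is named they are given in electronic energy, in the gas phase, at B3LYP-D3(BJ)/def2-SVP. For the bonds, by bond order is meant the Wiberg bond order in the IAO basis. The path runs in one stage.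

Take the pair C9-C3 and O8-C1 on the climb: at 25% of the stretch of the path in which the bonds change the electronic energy at B3LYP-D3(BJ)/def2-SVP in the gas phase is 11.8 kcal/mol above the complex of the two partners, with C9-C3 at 2.52 Å (bond order 0.17), O8-C1 at 1.92 Å (0.39).

Where does the transition state lie? The transition state lies at 27% of the stretch of the path in which the bonds change.

How far have the bond changes come there? Judged by how far the bond changes have come at the transition state, 29% on average (under 40% early, over 60% late), the transition state is early; the per cent of the stretch says where it lies on the way, which is another measure.

How high is the transition state? The climb comes out as a barrier in electronic energy above the complex of the two partners at B3LYP-D3(BJ)/def2-SVP in the gas phase that comes to 12.0 kcal/mol. Beside it stands a barrier in electronic energy above the complex of the two partners at ωB97M-V/def2-TZVP//B3LYP-D3(BJ)/def2-SVP in the gas phase that comes to 20.3 kcal/mol.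

Then C9-C3 and O8-C1 once more: at 97% of the stretch of the path in which the bonds change the electronic energy at B3LYP-D3(BJ)/def2-SVP in the gas phase is 43.5 kcal/mol below the complex of the two partners, with C9-C3 at 1.54 Å (bond order 0.95), O8-C1 at 1.37 Å (1.06). At 97% of that stretch the path is not yet at its end: the energy there lies 16.6 kcal/mol above the minimum at the product end of the path. The calculation gives a reaction energy in electronic energy between the minima at the two ends of the path at B3LYP-D3(BJ)/def2-SVP in the gas phase that comes to -60.1 kcal/mol. A basis as small as def2-SVP describes oxidised sulfur poorly. This step's reaction energy is better taken from ωB97M-V/def2-TZVP, which on the same geometries gives -52.4 kcal/mol.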